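I start with what hangs on the reacting atoms. Here is the drawing: `C[C:8]#[N+:3][CH2-:7].C[C:2](C1OCCO1)=[CH2:6]>>C[C:8]1=[N:3][CH2:7][C@:2](C)(C2OCCO2)[CH2:6]1`. C8 carries a methyl group and sits next to N3, the atom with the formal positive charge. C7 is a bare methylene end with the formal negative charge. C2 carries a methyl group and a five-membered ring holding two oxygens. C6 is a bare methylene end, double-bonded to C2. I count two new bonds: C8-C6 and C7-C2. C6-C2 drops to a single bond, and C8-N3 drops from a triple to a double bond. The product has a new five-membered ring.

As drawn, from left to right, this step is a 1,3-dipolar cycloaddition of a nitrile ylide to an alkene.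

How high is the barrier? I have only the forecaster's reasoning to go on for now. The forecaster pictured a high-energy and polarizable dipole. It reasoned that the alkene had no conjugating acceptor to activate it. The forecaster expected the new quaternary centre at C2 to add to the barrier.

And the energy of the whole step? The forecaster reasoned that two new carbon-carbon sigma bonds and a normal carbon-nitrogen double bond would replace the alkene pi bond and the weak ylide bonding. It expected the quaternary centre to trim the energy released.

Now I need a real number. The setting, unless another is named: electronic energy, ωB97M-V/def2-TZVP//B3LYP-D3(BJ)/def2-SVP, the gas phase, with a barrier measured from the separated molecules. The calculation gives a barrier of 6.4 kcal/mol in electronic energy above the separated molecules at ωB97M-V/def2-TZVP//B3LYP-D3(BJ)/def2-SVP in the gas phase. The blind forecast of 11.0 kcal/mol for the barrier in electronic energy above the separated molecules at ωB97M-V/def2-TZVP//B3LYP-D3(BJ)/def2-SVP in the gas phase was 4.6 kcal/mol too high.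

I move on from the bare electronic energy. Zero-point energy is the vibrational energy that a molecule keeps even at absolute zero. With that term I reach a barrier of 7.3 kcal/mol in electronic energy with zero-point energy above the separated molecules at ωB97M-V/def2-TZVP//B3LYP-D3(BJ)/def2-SVP in the gas phase. Enthalpy comes next, and I find a barrier of 6.9 kcal/mol in enthalpy above the separated molecules at ωB97M-V/def2-TZVP//B3LYP-D3(BJ)/def2-SVP in the gas phase.

Now free energy. The harmonic treatment brings a barrier of 19.5 kcal/mol in free energy (harmonic, 1 atm) above the separated molecules at ωB97M-V/def2-TZVP//B3LYP-D3(BJ)/def2-SVP in the gas phase. At B3LYP-D3(BJ)/def2-SVP in the gas phase, free energy (harmonic, 1 atm) in place of electronic energy raises the barrier, counted from the separated molecules, by 13.1 kcal/mol. Low modes are next, and I write down a barrier of 20.1 kcal/mol in free energy (low modes after Grimme, 1 atm) above the separated molecules at ωB97M-V/def2-TZVP//B3LYP-D3(BJ)/def2-SVP in the gas phase.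

Then the standard state. The harmonic route gives a barrier of 17.6 kcal/mol in free energy (harmonic, 1 M) above the separated molecules at ωB97M-V/def2-TZVP//B3LYP-D3(BJ)/def2-SVP in the gas phase. With the low modes treated as well, I land on a barrier of 18.2 kcal/mol in free energy (low modes after Grimme, 1 M) above the separated molecules at ωB97M-V/def2-TZVP//B3LYP-D3(BJ)/def2-SVP in the gas phase.

I keep the geometries and change the level. The barrier in electronic energy above the separated molecules in the gas phase, always with the saddle point and the minima on both sides as optimised at B3LYP-D3(BJ)/def2-SVP, comes to 3.0 kcal/mol at B3LYP-D3(BJ)/def2-SVP, 2.0 kcal/mol at B3LYP-D3(BJ)/6-31G(d), 3.5 kcal/mol at M06-2X/6-31G(d) and 6.4 kcal/mol at ωB97M-V/def2-TZVP. Taken against the geometry's own level, in electronic energy in the gas phase, the change from B3LYP-D3(BJ)/def2-SVP to M06-2X/6-31G(d)//B3LYP-D3(BJ)/def2-SVP moves the barrier, counted from the separated molecules, by 0.5 kcal/mol: the two values count as about the same.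

Last, where the step leads. I get a -75.2 kcal/mol reaction energy in electronic energy between the minima at the two ends of the path at ωB97M-V/def2-TZVP//B3LYP-D3(BJ)/def2-SVP in the gas phase. I also get a -66.6 kcal/mol reaction energy in electronic energy between the minima at the two ends of the path at B3LYP-D3(BJ)/def2-SVP in the gas phase. I note a -79.3 kcal/mol reaction energy in electronic energy between the separate, relaxed molecules of the two sides at ωB97M-V/def2-TZVP//B3LYP-D3(BJ)/def2-SVP in the gas phase. The blind forecast of -52.0 kcal/mol for the reaction energy in electronic energy between the separate, relaxed molecules of the two sides at ωB97M-V/def2-TZVP//B3LYP-D3(BJ)/def2-SVP in the gas phase was 27.3 kcal/mol too high.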